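The reactant `C=N[C:2](=O)[CH:4](C)[N:1]=[O:3]` carries its reacting atoms close together. C4 is a saturated carbon that bears a methyl group, a hydrogen, the nitroso group made of N1 and O3, and the acyl carbon C2. C2 in turn is a carbonyl carbon whose remaining substituent is the nitrogen of a methylene imine. In the product `C=N[C:2](=O)/[N+:1]([O-:3])=[CH:4]\C` the acyl carbon stands on N1, which is drawn with a positive formal charge, O3 is drawn as an oxide, and C4 is joined to N1 by a double bond. Read off the two drawings, C2-N1 forms and C4-C2 breaks, while N1-O3 drops to a single bond and C4-N1 rises to a double bond. The acyl group thus moves from one atom to its neighbour, and C4, C2 and N1 make up a three-membered ring at the transition state, with the N1-O3 bond outside it.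

The forecaster reasoned that the lone pair on N1 would attack the carbonyl carbon C2. It reasoned that the imine nitrogen would donate poorly to C2, so that C2 should be a ready target. A bridged arrangement with C2 attached to both C4 and N1 was expected to come next, and only then would the bond from C4 to C2 lengthen and break. The forecaster concluded that the new bond would change before the old one, and that the path would run in two stages over one saddle. The forecaster judged that the small ring and the cleavage of a carbon-carbon bond should cost energy, while help from the neighbouring nitrogen should limit that cost. It thought that the transition state would be central.

Two conventions are needed for the walk along the path. For the energies, unless something else is named, an energy here is an electronic energy at B3LYP-D3(BJ)/def2-SVP in the gas phase, and a barrier is counted from the minimum at the reactant end of the path. For the bonds, the bond orders are of Wiberg's kind, in the IAO basis.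

The place to start is the reactant end of the bond-changing stretch, where the question is how C2 stands relative to N1 and C4: at 2% of the stretch of the path in which the bonds change the electronic energy at B3LYP-D3(BJ)/def2-SVP in the gas phase is 13.6 kcal/mol above the minimum at the reactant end of the path, with C2-N1 at 2.10 Å (bond order 0.06), C4-C2 at 1.58 Å (0.88). The top of the profile comes next. The calculation finds a barrier of 38.0 kcal/mol in electronic energy above the minimum at the reactant end of the path at B3LYP-D3(BJ)/def2-SVP in the gas phase, and a single-point energy on the same geometry yields a barrier of 43.2 kcal/mol in electronic energy above the minimum at the reactant end of the path at ωB97M-V/def2-TZVP//B3LYP-D3(BJ)/def2-SVP in the gas phase. On the height of the climb, the blind forecast of 31.0 kcal/mol for the barrier in electronic energy above the minimum at the reactant end of the path at B3LYP-D3(BJ)/def2-SVP in the gas phase was 7.0 kcal/mol too low. Where along the bond changes does this summit sit? The blind forecast that the transition state would be central holds: judged by how far the bond changes have come, the transition state is central.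

What remains to look at is the product end of the stretch, again through the two bonds to C2: at 99% of the stretch of the path in which the bonds change the electronic energy at B3LYP-D3(BJ)/def2-SVP in the gas phase is 23.5 kcal/mol above the minimum at the reactant end of the path, with C2-N1 at 1.51 Å (bond order 0.81), C4-C2 at 2.18 Å (0.11). With regard to the profile between these ends, the blind forecast that the path would run in two stages does not hold: the path has a single stage. As to the sequence of the two bonds at C2, the forecast that C2-N1 would change before C4-C2 along the path stays open: the calculation does not settle it.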